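`Clc1ccc[c:9]([N+:7]#[C-:8])c1`

C9-C8 has to form and C9-N7 has to break. In `[C-:8]#[N+:7][c:9]1cccc(Cl)c1` the ring carbon C9 carries N7, and N7 carries the terminal carbon C8. In `[N:7]#[C:8][c:9]1cccc(Cl)c1` the same ring carbon carries C8, and N7 stands at the end. N7 and C8 stay joined to each other throughout, and the chlorine keeps its place on the ring. The drawing of the reactant gives N7 a formal positive charge and C8 a formal negative one, while the drawing of the product has no formal charges.

What has to be known before any energy can be trusted as a statement about this step? A careful reader asks first where the structures come from. The saddle point and the minima on both sides were optimised at B3LYP-D3(BJ)/def2-SVP, and each other level here is a single point on those structures. Three questions are open. How high is the barrier at the level of the optimisation? What separates the two ends of the step? How far does the barrier differ from level to level?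

To fix the terms, what follows is electronic energy at B3LYP-D3(BJ)/def2-SVP in the gas phase wherever nothing else is named, with each barrier counted from the reactant at its lowest located minimum. For the height of the saddle point, the calculation finds a 42.3 kcal/mol barrier in electronic energy above the reactant at its lowest located minimum at B3LYP-D3(BJ)/def2-SVP in the gas phase. The two ends of the step have their own number, a reaction energy in electronic energy between the separate, relaxed molecules of the two sides at B3LYP-D3(BJ)/def2-SVP in the gas phase that comes to -19.2 kcal/mol.

Now the test. What does PBE0-D3(BJ)/def2-SVP say of the same structures? Its single point brings a 41.3 kcal/mol barrier in electronic energy above the reactant at its lowest located minimum at PBE0-D3(BJ)/def2-SVP//B3LYP-D3(BJ)/def2-SVP in the gas phase. For the two ends it brings a reaction energy in electronic energy between the separate, relaxed molecules of the two sides at PBE0-D3(BJ)/def2-SVP//B3LYP-D3(BJ)/def2-SVP in the gas phase that comes to -19.7 kcal/mol. How large is the shift? Going from B3LYP-D3(BJ)/def2-SVP to PBE0-D3(BJ)/def2-SVP//B3LYP-D3(BJ)/def2-SVP, in electronic energy in the gas phase, moves the barrier, counted from the reactant at its lowest located minimum, by 1.0 kcal/mol, which counts as about the same.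

A third functional on the same basis set is the next check. Here the computed height is a 42.3 kcal/mol barrier in electronic energy above the reactant at its lowest located minimum at ωB97X-D/def2-SVP//B3LYP-D3(BJ)/def2-SVP in the gas phase. The two ends come out with a reaction energy in electronic energy between the separate, relaxed molecules of the two sides at ωB97X-D/def2-SVP//B3LYP-D3(BJ)/def2-SVP in the gas phase that comes to -18.7 kcal/mol. And the shift? Going from B3LYP-D3(BJ)/def2-SVP to ωB97X-D/def2-SVP//B3LYP-D3(BJ)/def2-SVP, in electronic energy in the gas phase, moves the barrier, counted from the reactant at its lowest located minimum, by 0.0 kcal/mol, which counts as about the same.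

One variable remains untested, the basis set. What happens when the method stays and the basis set changes? On the same geometries the calculation brings a 39.1 kcal/mol barrier in electronic energy above the reactant at its lowest located minimum at ωB97X-D/def2-TZVP//B3LYP-D3(BJ)/def2-SVP in the gas phase. Between the two ends stands a reaction energy in electronic energy between the separate, relaxed molecules of the two sides at ωB97X-D/def2-TZVP//B3LYP-D3(BJ)/def2-SVP in the gas phase that comes to -20.2 kcal/mol. The last thing to ask for is the shift against the level of the optimisation. Going from B3LYP-D3(BJ)/def2-SVP to ωB97X-D/def2-TZVP//B3LYP-D3(BJ)/def2-SVP, in electronic energy in the gas phase, lowers the barrier, counted from the reactant at its lowest located minimum, by 3.2 kcal/mol.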